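Begin with the ring of five reacting atoms at the transition state of this exo step: `CC(C)/[CH:8]=[S+:4]/[O-:3].C/[CH:7]=[CH:2]/OC(F)(F)F>>CC(C)[C@H:8]1[S:4][O:3][C@@H:2](OC(F)(F)F)[C@@H:7]1C`. Endo and exo go by the alkene's methyl group here, and not by its ether group. Which atoms make it up? C8, S4 and O3 come from `CC(C)/C=[S+]/[O-]`, and C7 and C2 come from `C/C=C/OC(F)(F)F`.

Read the sulfur partner atom by atom. C8 carries one hydrogen and an isopropyl group, and it is drawn with a double bond to S4. S4 bears a formal plus charge and is bonded to O3, which bears a formal minus charge. So the chain C8, S4, O3 has two ends, C8 and O3, with sulfur in the middle.

Now look at the alkene. C7 carries a methyl group and one hydrogen. C2 carries the trifluoromethoxy group and one hydrogen. The methyl and trifluoromethoxy groups are drawn trans across the double bond between these two carbons.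

Which end meets which? You can read that from the labels. C8-C7 forms, and O3-C2 forms in the same step. The carbon with the methyl group thus gains a carbon neighbour, and the carbon with the trifluoromethoxy group gains an oxygen neighbour.

What becomes of the double bonds? C8-S4 drops to a single bond, and C7-C2 drops to a single bond. S4-O3 is drawn as a single bond on both sides of the arrow.

What do you get? The product is `CC(C)[C@H:8]1[S:4][O:3][C@@H:2](OC(F)(F)F)[C@@H:7]1C`. In it, S4 has two neighbours, C8 and O3, and bears no formal charge. C2 is bonded to two oxygens, O3 and the oxygen of the trifluoromethoxy group. C8, C7 and C2 are all stereocentres, and the drawn product carries no formal charge anywhere.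

How high is the barrier to this change?

No structure was relaxed in a solvent: each number there rests on single points at the gas-phase geometries and is set against the gas phase; energies are electronic, at B3LYP-D3(BJ)/def2-SVP, the barrier counted from the complex of the two partners; 0.5 kcal/mol or less counts as about the same. The calculation finds a barrier of 17.9 kcal/mol in the gas phase. In acetonitrile the conductor-like model lowers the barrier by 0.7 kcal/mol and SMD lowers it by 0.7 kcal/mol. In toluene the conductor-like model lowers the barrier by 0.4 kcal/mol and SMD lowers it by 0.1 kcal/mol: both count as about the same as in the gas phase. Acetonitrile and toluene leave the barrier about where the other does, 0.3 kcal/mol apart, both in the conductor-like model. The charges are IAO charges. The labelled atoms are C8, S4 and O3 of the sulfur partner and C7 and C2 of the alkene: at them C8-C7 forms, O3-C2 forms, C8-S4 drops to a single bond, C7-C2 drops to a single bond, and S4-O3 is drawn single on both sides. The labelled atoms bear 0.25 e less charge, whatever its sign, at the transition state than at the reactant end of the path. Of every 100 steps computed alike whose labelled atoms bear over 0.10 e less charge, signs aside, at the transition state, acetonitrile in the conductor-like model lowers the barrier in 31, leaves it about the same in 35 and raises it in 34: this step is one of the 31 with the lower barrier; in SMD acetonitrile lowers this step's barrier.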